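We start at the reactant end of the path and put the whole step on the board: `COC(OC)[C-:4]([CH:8]=[CH2:2])[N+:7](C)=[CH2:3]>>COC(OC)[C:4]1=[CH:8][CH2:2][CH2:3][N:7]1C`. On the left, C4 carries the formal negative charge and holds three groups: the dimethoxymethyl group, N7, and the vinyl unit made of C8 and C2. N7 carries the formal positive charge, a methyl group, and a double bond to the methylene carbon C3. So the atoms run in a chain, C3, N7, C4, C8, C2, and each of the two termini of that chain is a methylene end.

As drawn, from left to right, this step is a 1,5-electrocyclisation of a C-vinyl azomethine ylide.

Now the right side, `COC(OC)[C:4]1=[CH:8][CH2:2][CH2:3][N:7]1C`. The product as drawn holds a five-membered ring, and both formal charges are gone. Reading across the arrow, C3-C2 is the new bond. C4-C8 rises to a double bond, N7-C3 drops to a single bond, and C8-C2 drops to a single bond, in the same step. The dimethoxymethyl group stays on C4 and the methyl group stays on N7. No hydrogen moves: C8 has one on both sides of the arrow, while C2 and C3 have two each.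

Two conventions go on the board next, so that we can follow the path. Barriers are counted from the minimum at the reactant end of the path; unless something else is named they are given in electronic energy, in the gas phase, at B3LYP-D3(BJ)/def2-SVP. The bond orders are of Wiberg's kind, in the IAO basis.

The atoms to watch along the way are C3 and C2, the two carbons that are apart on the left of the arrow. At 25% of the stretch of the path in which the bonds change the electronic energy at B3LYP-D3(BJ)/def2-SVP in the gas phase is 9.4 kcal/mol above the minimum at the reactant end of the path, with C3-C2 at 2.54 Å (bond order 0.35).

Where does the transition state lie? The transition state lies at 35% of the stretch of the path in which the bonds change.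

And how high is the barrier there? We find a barrier of 10.1 kcal/mol in electronic energy above the minimum at the reactant end of the path at B3LYP-D3(BJ)/def2-SVP in the gas phase. Beside it, the calculation has a barrier of 9.1 kcal/mol in electronic energy above the minimum at the reactant end of the path at ωB97M-V/def2-TZVP//B3LYP-D3(BJ)/def2-SVP in the gas phase.

How far has the bond change come at that point? Judged by how far the bond change has come at the transition state, 33% (under 40% early, over 60% late), the transition state is early; the per cent of the stretch says where it lies on the way, which is another measure.

Where does C3-C2 stand at the midpoint of its change? C3-C2 reaches half of its change at 48% of the stretch of the path in which the bonds change. Along the path the bonds change in one stage.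

We come back to C3 and C2, now past the barrier. At 98% of the stretch of the path in which the bonds change the electronic energy at B3LYP-D3(BJ)/def2-SVP in the gas phase is 26.1 kcal/mol below the minimum at the reactant end of the path, with C3-C2 at 1.74 Å (bond order 0.96). The point at 98% of that stretch is not the path's end: its energy stands 13.8 kcal/mol above the minimum at the product end of the path. The step comes out with a -39.9 kcal/mol reaction energy in electronic energy between the minima at the two ends of the path at B3LYP-D3(BJ)/def2-SVP in the gas phase.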